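Question: how high is the barrier of the step `C[B:7](c1ccco1)[CH2:2][C:9]#[N:4]>>C[B:7](c1ccco1)[N:4]=[C:9]=[CH2:2]`, and what does its transition state look like?

The forecaster's first thought on seeing the structures was that the nitrogen lone pair of the cyano group would reach toward the empty p orbital on boron. The step drawn here, read from left to right, is a 1,3 shift of boron from carbon to nitrogen in alpha-boryl nitriles. In the drawn reactant `C[B:7]([CH2:2][C:9]#[N:4])c1ccco1`, boron B7 carries a methyl group, a furyl ring and the cyanomethyl carbon C2, and C2 is joined to C9, the carbon of the cyano group, which ends in N4. The furyl ring is a five-membered ring with one oxygen. In the drawn product `[CH2:2]=[C:9]=[N:4][B:7](C)c1ccco1`, boron keeps the methyl group and the furyl ring but stands on N4, and the chain N4, C9, C2 now has two double bonds in a row. B7-N4 forms and B7-C2 breaks. C2-C9 rises to a double bond, and C9-N4 goes from triple to double as drawn.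

From there the forecaster reasoned that the electron pair of the boron-carbon bond would flow into the pi system. It reasoned that one pi bond of the nitrile would be pushed out onto the nitrogen end. All the atoms of the shift would be bonded at once in a cyclic arrangement, and that arrangement should be costly to reach. The forecaster judged that this geometry would demand a stretched boron-carbon bond before the nitrogen could bond well. The forecaster argued that the furyl ring could partly donate into the boron p orbital. Such donation should make the boron less hungry for the nitrogen lone pair, and it should add a moderate amount to the barrier. The forecaster reasoned that the product would trade a boron-carbon bond for a stronger boron-nitrogen bond. It reasoned that the product would also give up the stabilization of the nitrile. These two terms should roughly cancel, and the transition state should then be central. At that point the forecaster expected B7-C2 to be clearly stretched and B7-N4 to be still long. It expected a barrier to match these costs.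

The calculation now takes the same structures in turn. Here the level is ωB97M-V/def2-TZVP//B3LYP-D3(BJ)/def2-SVP in the gas phase, energies are told in electronic energy with zero-point energy and a barrier is measured from the minimum at the reactant end of the path, save where something else is named. The step starting from `CB(CC#N)c1ccco1` has a barrier of 30.8 kcal/mol above the minimum at the reactant end of the path, in electronic energy with zero-point energy at ωB97M-V/def2-TZVP//B3LYP-D3(BJ)/def2-SVP in the gas phase. The blind forecast of 26.0 kcal/mol for the barrier in electronic energy with zero-point energy above the minimum at the reactant end of the path at ωB97M-V/def2-TZVP//B3LYP-D3(BJ)/def2-SVP in the gas phase came out 4.8 kcal/mol too low. The step to `C=C=NB(C)c1ccco1` carries a 3.0 kcal/mol reaction energy between the minima at the two ends of the path, in electronic energy with zero-point energy at ωB97M-V/def2-TZVP//B3LYP-D3(BJ)/def2-SVP in the gas phase. The path runs in one stage.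

What remains is the geometry of the saddle point, taken one bond at a time. For the bond that breaks, the path opens with B7-C2 measuring 1.60 Å at the reactant end of the path, and the climb ends with B7-C2 measuring 2.02 Å at the transition state. The forecast of 1.92 Å for B7-C2 came out 0.10 Å too short, which counts as a hit. The bond on the other side of boron comes next, with B7-N4 measuring 1.72 Å. The forecast of 1.78 Å for B7-N4 came out 0.06 Å too long, which counts as a hit. The path closes with B7-N4 measuring 1.41 Å at the product end of the path.

Bond orders are Wiberg bond orders in the IAO basis and charges are IAO charges, at B3LYP-D3(BJ)/def2-SVP. Around the shifting atom, the calculation sets B7 with a charge of 0.27 e at the reactant end of the path beside B7 with a charge of 0.30 e at the transition state. The carbon end shows C2 with a charge of -0.42 e at the reactant end of the path beside C2 with a charge of -0.36 e at the transition state. The nitrogen end shows N4 with a charge of -0.26 e at the reactant end of the path beside N4 with a charge of -0.25 e at the transition state.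

The two bonds to boron carry a B7-N4 bond order of 0.58 and a B7-C2 bond order of 0.46. The cyano chain carries a C2-C9 bond order of 1.36 and a C9-N4 bond order of 2.22.

The last question is the position of the saddle point on the path. B7-N4 stands at 46% of its change in bond order, and B7-C2 stands at 58% of its change in bond order. On average the two forming and breaking bonds stand at 52% of their change in bond order, and the computed structure has a synchronicity of 0.89 at the transition state. The blind forecast that the transition state would be central holds: the saddle point is central.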